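Let us read the structures as drawn before anything else. You have two azides, `C[Si](C)(C)[N:1]=[N+:3]=[N-:8]` and `Clc1ccc([N:1]=[N+:3]=[N-:8])cc1`, and each meets the same alkene, `C/[CH:2]=[CH:5]\OC(F)(F)F`. What sits on the reacting atoms? N1 carries the group that varies: a trimethylsilyl group in one member, a 4-chlorophenyl group in the other. C5 carries an oxygen that bears a trifluoromethyl group, and C2 carries a methyl group. N3 and N8 carry no substituent. The change stands directly on N1, an atom that gains a bond. N1-C5 forms and N8-C2 forms, closing a ring of five atoms, `C[C@H]1N=NN([Si](C)(C)C)[C@H]1OC(F)(F)F` in one member and `C[C@@H]1N=NN(c2ccc(Cl)cc2)[C@@H]1OC(F)(F)F` in the other.

What should swapping one group for the other do? The forecaster reasoned that the filled orbital of the alkene meeting the empty orbital of the azide should control the reaction. It reasoned that the barrier should drop as the azide became a better acceptor of density. The forecaster expected the chlorinated ring to lower that empty orbital by conjugation with the azide. It argued that silicon would push density toward N1 and make the azide a poorer acceptor. The forecaster concluded that the 4-chlorophenyl azide would have the lower barrier and guessed a figure for the gap.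

For the energies, the level is ωB97M-V/def2-TZVP//B3LYP-D3(BJ)/def2-SVP in the gas phase, the energies are given in electronic energy and a barrier is counted from the separated molecules, unless something else is named. On the ordering of the two members, the blind forecast that the 4-chlorophenyl member would have the lower barrier holds: the barrier in electronic energy above the separated molecules at ωB97M-V/def2-TZVP//B3LYP-D3(BJ)/def2-SVP in the gas phase for the trimethylsilyl member, 23.6 kcal/mol, is higher than that for the 4-chlorophenyl member, 20.9 kcal/mol. The blind forecast of 3.0 kcal/mol for the gap by which the 4-chlorophenyl member would lie below the other, both barriers taken in electronic energy above the separated molecules at ωB97M-V/def2-TZVP//B3LYP-D3(BJ)/def2-SVP in the gas phase, came out 0.3 kcal/mol too large, which counts as a hit. Read from one member to the other, the barrier in electronic energy above the separated molecules at ωB97M-V/def2-TZVP//B3LYP-D3(BJ)/def2-SVP in the gas phase of the 4-chlorophenyl member lies 2.7 kcal/mol below that of the trimethylsilyl member.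

Now the transition states. Which bond do you ask about next? The one at the changed atom, N1-C5. N1-C5 at the transition state of the 4-chlorophenyl member, 2.19 Å, is longer than that bond at the transition state of the trimethylsilyl member, 2.09 Å. And the other new bond, N8-C2? For how far each bond has come, the bond orders are of Wiberg's kind, in the IAO basis, at B3LYP-D3(BJ)/def2-SVP. The two members are about the same in the N8-C2 distance and the mean share of their change in bond order that the two forming bonds have made, all at the transition state.

Now look inside each member in turn. In the trimethylsilyl member, N1-C5 at the transition state of the trimethylsilyl member, 2.09 Å, and N8-C2, 2.10 Å, are about the same. In the 4-chlorophenyl member, N8-C2 at the transition state of the 4-chlorophenyl member, 2.07 Å, is shorter than N1-C5, 2.19 Å. How evenly do the two new bonds form? The synchronicity at the transition state of the trimethylsilyl member, 0.94, is larger than that at the transition state of the 4-chlorophenyl member, 0.85. And where on the path do these saddle points sit? The transition state is early in both members.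

Where does the step end? The reaction energy in electronic energy between the separate, relaxed molecules of the two sides at ωB97M-V/def2-TZVP//B3LYP-D3(BJ)/def2-SVP in the gas phase for the 4-chlorophenyl member, -33.3 kcal/mol, is lower than that for the trimethylsilyl member, -29.3 kcal/mol. And the method behind the geometries, what barriers does it give? The barrier in electronic energy above the separated molecules at B3LYP-D3(BJ)/def2-SVP in the gas phase for the trimethylsilyl member, 16.8 kcal/mol, is higher than that for the 4-chlorophenyl member, 14.4 kcal/mol.

And the N1-C5 distance at the transition state, does it go along with the barrier here?

In this pair the lower barrier in electronic energy above the separated molecules at ωB97M-V/def2-TZVP//B3LYP-D3(BJ)/def2-SVP in the gas phase goes with the longer N1-C5 distance at the transition state.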